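The bonds that have to break in `N#C[C:6]1=[C:3](C#N)[C@@:8]2(C3CCC3)[CH:1]=[CH:10][C@@H:2]1[CH2:7][CH2:9]2>>N#C[c:6]1[c:3](C#N)[c:8](C2CCC2)[cH:1][cH:10][cH:2]1.[CH2:7]=[CH2:9]` are C8-C9 and C2-C7, and no bond has to form between atoms that start apart. Look at the starting material `N#C[C:6]1=[C:3](C#N)[C@@:8]2(C3CCC3)[CH:1]=[CH:10][C@@H:2]1[CH2:7][CH2:9]2` as a cage. C8 and C2 are bridgehead carbons, joined by three bridges of two carbons each. One bridge is C3 and C6, joined by a double bond, each carrying a cyano group. The second is C1 and C10, also joined by a double bond, each carrying one hydrogen. The third is the saturated pair C9 and C7, two methylene carbons, with C9 on C8 and C7 on C2. C8 also bears the cyclobutyl group, and C2 bears a hydrogen.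

Now take the saturated bridge out. C7-C9 rises to a double bond, and those two carbons leave as ethylene, `C=C`. The other six carbons stay in one ring, running C8, C3, C6, C2, C10, C1 and back to C8. That ring is the benzene ring of `N#C[c:6]1[cH:2][cH:10][cH:1][c:8](C2CCC2)[c:3]1C#N`. C8-C3, C8-C1, C6-C2 and C2-C10 gain double-bond character. C3-C6 and C10-C1 start as double bonds and end as bonds of the benzene ring. C8 and C2 each go from four neighbours to three. The cyclobutyl group stays on C8, and the cyano groups stay on C3 and C6. The two cyano groups end up on neighbouring ring carbons, and the cyclobutyl group stands next to one of them. One molecule goes in and two come out. Read in reverse, ethylene adds across C8 and C2, the opposite corners of the benzene ring. The step is the reverse of a Diels-Alder addition. What a chemist wants to know about this cleavage is how high the climb is.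

No structure was relaxed in a solvent: each number there rests on single points at the gas-phase geometries and is set against the gas phase; energies are electronic, at B3LYP-D3(BJ)/def2-SVP, the barrier counted from the minimum at the reactant end of the path; 0.5 kcal/mol or less counts as about the same. The calculation puts this cleavage at a barrier of 28.8 kcal/mol in the gas phase. For acetonitrile, the conductor-like model lowers the barrier by 1.1 kcal/mol; SMD lowers it by 0.5 kcal/mol: the second counts as about the same as in the gas phase. For toluene, the conductor-like model lowers the barrier by 0.6 kcal/mol; SMD raises it by 0.2 kcal/mol: the second counts as about the same as in the gas phase. In the conductor-like model the barrier comes out about the same in acetonitrile and in toluene: 0.5 kcal/mol apart. By charge is meant the IAO charge. The labelled atoms are the ring carbons C1, C2, C3, C6, C8 and C10 and the bridge carbons C7 and C9; at them C8-C9 and C2-C7 break, and C8-C3, C8-C1, C6-C2, C2-C10, C7-C9, C3-C6 and C10-C1 change their bond order. At the transition state the labelled atoms bear about as much charge, signs aside, as at the reactant end of the path. Take 100 steps computed alike whose labelled atoms bear about as much charge, signs aside, at the transition state: acetonitrile in the conductor-like model lowers the barrier in 46 of them, leaves it about the same in 36 and raises it in 18; this step is among the 46 with the lower barrier; in SMD acetonitrile leaves this step's barrier about the same.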